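The forecaster judged the alkene electronically plain on first seeing the structures, and it thought the methyl and hydroxymethyl groups weak donors. The reaction under discussion is `O=C1CC[N+:4](=[CH2:7])[N-:9]1.C[C:1](CO)=[CH2:3]>>C[C@:1]1(CO)[N:9]2C(=O)CC[N:4]2[CH2:7][CH2:3]1`. The step drawn here, read from left to right, is a 1,3-dipolar cycloaddition of an azomethine imine to an alkene. Partner A is `[CH2:7]=[N+:4]1CCC(=O)[N-:9]1`, which bears N4, C7 and N9, and partner B is `[CH2:3]=[C:1](C)CO`, which bears C1 and C3.

Partner A is a five-membered ring of two adjacent nitrogens, a carbonyl carbon and two methylene carbons. N4 carries the formal positive charge and the exocyclic methylene carbon C7, doubly bonded to it, while N9 carries the formal negative charge and is bonded to the carbonyl carbon. Partner B has a double bond between C1 and C3: C3 is a terminal methylene carbon, and C1 bears the methyl and the hydroxymethyl group. Two bonds form, C7-C3 and N9-C1, and a new five-membered ring closes through N4 and N9. In the product, C7-N4 drops to a single bond, C3-C1 drops to a single bond, and C1 is a quaternary carbon. The product therefore has two five-membered rings that share both nitrogens.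

The forecaster reasoned that azomethine imines should be fairly reactive dipoles. It concluded that the barrier above the prereactive complex should lie in the range for a stabilized cyclic dipole and an unactivated alkene. The forecaster expected C7-C3 to be the further advanced of the two forming bonds, since it would join two methylene carbons. N9-C1 should lag, since it would form at a carbon becoming quaternary. Repulsion from the methyl and hydroxymethyl groups should hold that distance open for longer. The forecaster reasoned that an exothermic step between two neutral partners should place the transition state in the middle, neither early nor late.

The calculation now takes over, with the energy of the step as its opening question. What follows is enthalpy at ωB97M-V/def2-TZVP on geometries from B3LYP-D3(BJ)/def2-SVP in the gas phase, with each barrier counted from the complex of the two partners, wherever nothing else is named. The transition state computed for this step is the exo one; the endo one lies lower in energy. The whole step carries a reaction energy that comes to -37.7 kcal/mol in enthalpy between the minima at the two ends of the path at ωB97M-V/def2-TZVP//B3LYP-D3(BJ)/def2-SVP in the gas phase. How high is the barrier on the way there? Keeping the structures of the saddle point and of the minima on both sides as B3LYP-D3(BJ)/def2-SVP gave them, the barrier in enthalpy above the complex of the two partners in the gas phase is 12.1 kcal/mol at B3LYP-D3(BJ)/def2-SVP, 11.8 kcal/mol at B3LYP-D3(BJ)/6-31G(d), 15.4 kcal/mol at ωB97X-D/6-311+G(d,p), 16.8 kcal/mol at ωB97X-D/def2-TZVP and 16.0 kcal/mol at ωB97M-V/def2-TZVP. The blind forecast of 20.0 kcal/mol for the barrier in enthalpy above the complex of the two partners at ωB97M-V/def2-TZVP//B3LYP-D3(BJ)/def2-SVP in the gas phase was 4.0 kcal/mol too high.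

Each partner pays a price in distortion at the saddle point. The electronic distortion energy of partner A at B3LYP-D3(BJ)/def2-SVP in the gas phase, 14.5 kcal/mol, is larger than that of partner B, 10.8 kcal/mol. Set against these costs is an electronic interaction energy of -27.6 kcal/mol between the two distorted partners at the transition state at B3LYP-D3(BJ)/def2-SVP in the gas phase. The frontier orbitals give a further view of the pairing. Partner A has the HOMO of partner A at -6.2 eV at B3LYP-D3(BJ)/def2-SVP and the LUMO of partner A at -1.7 eV at B3LYP-D3(BJ)/def2-SVP. Partner B, in turn, has the HOMO of partner B at -7.0 eV at B3LYP-D3(BJ)/def2-SVP and the LUMO of partner B at 0.1 eV at B3LYP-D3(BJ)/def2-SVP. These orbitals can pair in two directions. The gap from the HOMO of partner A to the LUMO of partner B at B3LYP-D3(BJ)/def2-SVP, 6.3 eV, is larger than the gap from the HOMO of partner B to the LUMO of partner A at B3LYP-D3(BJ)/def2-SVP, 5.4 eV.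

The geometry of the saddle point is the next question. Between the two methylene carbons the optimised structure has C7-C3 measuring 2.10 Å at the transition state. The forecast of 2.18 Å for C7-C3 was 0.08 Å too long, which counts as a hit. The product end supplies the reference, with C7-C3 measuring 1.54 Å at the product end of the path. At the substituted carbon the saddle point shows N9-C1 measuring 2.47 Å at the transition state. The forecast of 2.45 Å for N9-C1 was 0.02 Å too short, which counts as a hit. The reference for this bond is N9-C1 measuring 1.47 Å at the product end of the path.

How far have the bonds come by this point? Bond orders are Wiberg bond orders in the IAO basis, at B3LYP-D3(BJ)/def2-SVP. Along the path the bonds change in one stage. The saddle point has C7-C3 with a bond order of 0.43 at the transition state and N9-C1 with a bond order of 0.19. The two bonds drawn double in the reactants appear with C7-N4 with a bond order of 1.37 and C3-C1 with a bond order of 1.49. Set against the two ends of the path, C7-C3 stands at 42% of its change in bond order, and N9-C1 stands at 21% of its change in bond order. The two forming bonds have made 32% of their change in bond order on average. The blind forecast that the transition state would be central does not hold: the saddle point is early.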